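`C[C@@:7]1(c2ccncc2)[CH2:4][CH:2]=[N:5]1`

Student: What does swapping the 4-pyridyl group on C7 for a phenyl group do to this ring opening?

Tutor: Start with what stays the same. Both reactions open a four-membered ring of three carbons and one nitrogen. Its atoms are C7, C4, C2 and N5, with a double bond between C2 and N5, and C7 carries a methyl group in both. Drawn out, the 4-pyridyl member runs `C[C@@:7]1(c2ccncc2)[CH2:4][CH:2]=[N:5]1>>C/[C:7](c1ccncc1)=[N:5]\[CH:2]=[CH2:4]`, and the phenyl member runs `C[C@@:7]1(c2ccccc2)[CH2:4][CH:2]=[N:5]1>>C/[C:7](c1ccccc1)=[N:5]\[CH:2]=[CH2:4]`. Read the two drawings atom by atom and the same changes appear. C4-C7 breaks and the ring opens. C4-C2 rises to a double bond, N5-C7 rises to a double bond, and C2-N5 drops to a single bond.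

The one change is the ring on C7: a 4-pyridyl group in one member, a phenyl group in the other. C7 is an atom that loses a bond in this step, so the varied group stands directly on a reacting atom. That leaves three questions open. Does the barrier change when the group is swapped, and by how much? What happens at the transition state? Where does each reaction end?

Begin with the barrier. What follows is electronic energy at ωB97M-V/def2-TZVP on geometries from B3LYP-D3(BJ)/def2-SVP in the gas phase wherever nothing else is named, with each barrier counted from the reactant at its lowest located minimum. On that footing, from the 4-pyridyl member to the phenyl member the barrier in electronic energy above the reactant at its lowest located minimum at ωB97M-V/def2-TZVP//B3LYP-D3(BJ)/def2-SVP in the gas phase goes down by 1.4 kcal/mol, from 36.7 kcal/mol to 35.3 kcal/mol.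

Now look at each transition state. The bond to ask about is C4-C7, the one attached to the carbon that carries the group. Bond orders are Wiberg bond orders in the IAO basis and charges are IAO charges, at B3LYP-D3(BJ)/def2-SVP. How far has C4-C7 come in each member, and what charge sits on each of its two carbons? The two members are about the same in the share of its change in bond order that C4-C7 has made, the charge on C4 and the charge on C7, all at the transition state. And where does each saddle point stand along the path? The transition state is central in both members.

Now the end of the step, the open-chain product in each member. The reaction energy in electronic energy between the separate, relaxed molecules of the two sides at ωB97M-V/def2-TZVP//B3LYP-D3(BJ)/def2-SVP in the gas phase for the 4-pyridyl member, -4.7 kcal/mol, and that for the phenyl member, -5.4 kcal/mol, are about the same.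

One last look at the barriers: what does the method behind the geometries give for them? The barrier in electronic energy above the reactant at its lowest located minimum at B3LYP-D3(BJ)/def2-SVP in the gas phase for the 4-pyridyl member, 31.6 kcal/mol, is higher than that for the phenyl member, 30.4 kcal/mol.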